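How high is the barrier for this palladium step? Start with the drawing: `[Pd+:3]<-1([C@@H:6]([CH2:5]c2c(C(C)(C)C)cc3CCN(C(=O)Nc4cnccc4)c3c2)C(OC)=O)<-[P:1](C)(CC[P:4]1(C)C)C>>[PdH+:3]<-1<-2(<-[CH:6](C(OC)=O)=[CH:5]2c2c(C(C)(C)C)cc3c(c2)N(CC3)C(=O)Nc2cccnc2)<-[P:4](C)(CC[P:1]1(C)C)C`

In kind, the step is a beta-hydride elimination at cationic palladium. On the metal sits C6, which carries a methyl ester and is bonded to C5, and C5 carries H5 and an aryl ring. That ring bears a tert-butyl group next to the attachment point and a fused nitrogen ring, whose nitrogen holds a urea ending in a pyridine ring. The source of both geometries and energies is OrbMol v2, a neural network potential. By the drawing, Pd3-H5 forms, and C5-H5 breaks; C5 joins Pd3 as part of the bound alkene. The ligands of Pd3 at the start include bis(dimethylphosphino)ethane. At the start H5 and C5 are held by Pd3 in an agostic contact that is not drawn. At the start C6 stands across Pd3 from P1, at the end the former H5 from P4; forms with the ligands rearranged were not computed. The bound alkene ends with its two groups on opposite sides of the double bond. The system is a singly charged cation, taken without a counterion.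

The forecast came first, from someone who had seen the kind of step, the drawing and a short note on the start, and no number. The forecaster reasoned that the start was already a strong agostic complex, with the electron-rich chelating diphosphine leaving a vacant site opposite P4 into which the C5-H5 bond donated, and took that bond to be stretched and H5 to sit near the metal already; H5 had only to slide across while C6 and C5 stayed in the coordination plane, which promised a low barrier. The step looked mildly uphill to the forecaster: the new hydride had to stand opposite P4, a poor pairing of strong donors, the ester made the alkene electron-poor and a weak donor to the cation, with back-donation from the electron-rich metal recovering only part of that, and the loss of the strong palladium-carbon bond at C6 was only partly repaid. Against this the forecaster counted the new double bond's conjugation with both the aryl ring and the ester, and the benzylic position of C5, which made its hydrogen relatively easy to remove. The tert-butyl group beside the aryl attachment point crowded C5, and the forecaster thought flattening that center might relieve some strain, though it also kept the alkene from the metal and twisted the ring out of conjugation. These effects seemed roughly to cancel, which left the end a little above the start. An uphill step suggested a late saddle point to the forecaster, with the bond from Pd3 to H5 almost fully formed and C5-H5 well stretched.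

OrbMol v2 was fitted to ωB97M-V/def2-TZVPD, and a small network trained at this level on like steps corrected the electronic energies. Zero-point energy is not part of the electronic energies, and a hydrogen moves in this step. Barriers start from the first minimum, as gas-phase electronic energy. The computation shows a climb of 5.7 kcal/mol to the saddle point. One starting conformer lies behind the barrier. The end lies 2.5 kcal/mol above the start. On the barrier the forecaster gave 6.0 kcal/mol, which is 0.3 kcal/mol too high. On the end minus the start the forecaster offered 4.0 kcal/mol, which is 1.5 kcal/mol too high.

Now follow the atoms along the path. At the saddle point Pd3-H5 is 1.60 Å, in the second minimum 1.58 Å. For Pd3-H5 at the saddle point the guess, 1.60 Å, equals what was computed. C5-H5 goes from 1.18 Å in the first minimum to 1.72 Å in the transition state. For C5-H5 in the transition state the forecast was 1.58 Å, 0.14 Å too short. In the first minimum Pd3-C5 is 2.36 Å, at the saddle point 2.29 Å. Pd3-C6 is 2.05 Å in the first minimum, 2.15 Å in the transition state and 2.28 Å in the second minimum. In the first minimum C6-C5 is 1.50 Å, at the transition state 1.41 Å, in the second minimum 1.37 Å. Pd3-P4 is 2.24 Å in the first minimum, 2.32 Å at the transition state and 2.36 Å in the second minimum. Pd3-P1 goes from 2.34 Å through 2.27 Å at the saddle point to 2.23 Å.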